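In `CC(=O)c1ccc(-c2cn[c:3]([N:4]=[N+:6]=[N-:1])[n:7]c2)cc1>>CC(=O)c1ccc(-c2cn[c:3]3[n:4][n:6][n:1][n:7]3c2)cc1` one bond has to be made, N7-N1, and no bond has to be broken. By bond order is meant the Wiberg bond order in the IAO basis. In those terms two further bonds take part: C3-N4 goes up in bond order and N6-N1 goes down, and both stay in place as links between their atoms.

The step drawn here, read from left to right, is an azide-tetrazole ring closure.

Read the left side atom by atom. C3 is a ring carbon with three nitrogen neighbours: two in the ring, N7 among them, and N4 outside it. N4 starts an open chain of three nitrogens, N4, N6 and N1, drawn with a formal positive charge on N6 and a formal negative charge on N1. N1 is the free end of that chain. N7 is bonded to C3, and C3 to N4, so the free end and the ring nitrogen belong to the same short stretch of atoms.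

On the right side the chain has become part of a ring, and no formal charges are drawn. C3, N4, N6, N1 and N7 are joined in a closed loop. The drawn product holds a five-membered ring fused to a six-membered ring. Among the labelled atoms, one new link appears: C3 stays bonded to N4 and N7, N4 to N6, and N6 to N1. Across the ring from C3 stands a benzene ring with an acetyl group para to the link. Neither carries a label, and both are drawn alike on the two sides.

Four questions are open. How high is the barrier between the two ends? Where on the path does the transition state lie? In how many stages do the bonds change? And where does the product end lie in energy against the reactant end?

The climb needs a scale: energies are given in electronic energy at B3LYP-D3(BJ)/def2-SVP in the gas phase, unless something else is named, and a barrier is counted from the minimum at the reactant end of the path. The pair to watch is N7 and N1, the two atoms that the new bond joins. At 3% of the stretch of the path in which the bonds change the electronic energy at B3LYP-D3(BJ)/def2-SVP in the gas phase is 17.7 kcal/mol above the minimum at the reactant end of the path, with N7-N1 at 2.38 Å (bond order 0.10).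

Next comes the top of the path, the saddle point between the two ends. Its height comes out as a barrier of 25.0 kcal/mol in electronic energy above the minimum at the reactant end of the path at B3LYP-D3(BJ)/def2-SVP in the gas phase, next to a barrier of 24.2 kcal/mol in electronic energy above the minimum at the reactant end of the path at ωB97M-V/def2-TZVP//B3LYP-D3(BJ)/def2-SVP in the gas phase.

That leaves the place of this saddle point on the path. The transition state lies at 49% of the stretch of the path in which the bonds change. Judged by how far the bond changes have come, the transition state is early. The one bond that forms can be placed on the same stretch: N7-N1 reaches half of its change at 59% of the stretch of the path in which the bonds change.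

How many stages does the stretch contain? Along the path the bonds change in one stage.

Then N7 and N1 come into view once more, on the other side of the saddle point. At 97% of the stretch of the path in which the bonds change the electronic energy at B3LYP-D3(BJ)/def2-SVP in the gas phase is 11.5 kcal/mol above the minimum at the reactant end of the path, with N7-N1 at 1.44 Å (bond order 1.09). At 97% of that stretch the path is not yet at its end: the energy there lies 4.9 kcal/mol above the minimum at the product end of the path. The whole step comes out with a 6.6 kcal/mol reaction energy in electronic energy between the minima at the two ends of the path at B3LYP-D3(BJ)/def2-SVP in the gas phase.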